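What happens, bond by bond, when these two molecules join into one ring, and how high is the barrier on the way?

Good question; let us take it slowly, beginning at the reactant end of the path, with both molecules as drawn: `[CH:9]#[N+:7][NH-:8].C[C:2]#[C:3]c1cccc(F)c1>>C[c:2]1[cH:9][n:7][nH:8][c:3]1-c1cccc(F)c1`. As drawn, from left to right, this step is a 1,3-dipolar cycloaddition of a nitrile imine to an alkyne.

Read the labels one molecule at a time. In `[CH:9]#[N+:7][NH-:8]`, C9 carries one hydrogen and is joined by a triple bond to N7, which bears the formal positive charge. N7 is joined in turn to N8, which carries one hydrogen and the formal negative charge. So this molecule is a chain with C9 and N8 at its two ends and N7 in the middle. In `C[C:2]#[C:3]c1cccc(F)c1`, C2 and C3 are joined by a triple bond. C2 carries a methyl group, and C3 carries a benzene ring with a fluorine in the meta position.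

Now look across the arrow at `C[c:2]1[cH:9][n:7][nH:8][c:3]1-c1cccc(F)c1`. The product holds a ring of five atoms. Walking round it, we meet C2, C9, N7, N8 and C3, and then C2 again. The methyl group stays on C2, the benzene ring stays on C3, and C9 and N8 each keep their hydrogen. The drawn product carries no formal charges. Two bonds form to close the ring: C9-C2 and N8-C3.

Two conventions come next. Unless the sentence names something else, read every energy as electronic energy at B3LYP-D3(BJ)/def2-SVP in the gas phase and every barrier as measured from the complex of the two partners. Also, bond orders are Wiberg bond orders in the IAO basis.

Take C9-C2 and N8-C3 as the bonds to watch. At 1% of the stretch of the path in which the bonds change, the electronic energy at B3LYP-D3(BJ)/def2-SVP in the gas phase is 11.0 kcal/mol above the complex of the two partners, with C9-C2 at 2.59 Å (bond order 0.08), N8-C3 at 2.64 Å (0.06).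

Where does the transition state lie? 20% of the stretch of the path in which the bonds change lies before the transition state.

And how far have the two forming bonds come there? At the transition state the two forming bonds stand, on average, at 16% of their change in bond order; under 40% counts as early and over 60% as late, so it is early; the per cent of the stretch measures something else, the place on the way.

How high does it stand? The calculation gives a 14.2 kcal/mol barrier above the complex of the two partners, in electronic energy at B3LYP-D3(BJ)/def2-SVP in the gas phase. Beside it stands a 15.1 kcal/mol barrier above the complex of the two partners, in electronic energy at ωB97M-V/def2-TZVP//B3LYP-D3(BJ)/def2-SVP in the gas phase.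

Along the path the bonds change in one stage.

Now return to C9-C2 and N8-C3, at the other end of the stretch. At 98% of the stretch of the path in which the bonds change, the electronic energy at B3LYP-D3(BJ)/def2-SVP in the gas phase is 81.2 kcal/mol below the complex of the two partners, with C9-C2 at 1.44 Å (bond order 1.26), N8-C3 at 1.48 Å (1.13). The point at 98% of that stretch is not the path's end: its energy stands 18.9 kcal/mol above the minimum at the product end of the path. The step has a reaction energy that comes to -100.1 kcal/mol between the minima at the two ends of the path, in electronic energy at B3LYP-D3(BJ)/def2-SVP in the gas phase.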